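Take the step as drawn, `CO[c:4]1[cH:1][cH:8]o[cH:5]1.Fc1ccc(C[CH:6]=[O:7])cc1>>CO[C:4]1=[CH:1][C@H:8]2O[C@@H:5]1[C@H:6](Cc1ccc(F)cc1)[O:7]2`, and look at what sits on the reacting atoms. In the ring molecule, a five-membered ring, the ring oxygen stands between C5 and C8. C5 has C4 beside it, and C4 carries the methoxy group. C8 has C1 beside it, a ring carbon with a hydrogen. In the other molecule, C6 holds the double bond to O7 and carries a hydrogen and a methylene group that leads on to a fluorophenyl ring.

As drawn, from left to right, this step is a hetero-Diels-Alder reaction of a diene with a heterodienophile.

Two bonds form, C5-C6 and C8-O7. C6-O7 drops to a single bond, C4-C1 rises to a double bond, and C5-C4 and C1-C8 drop to single bonds. At the transition state the reacting atoms form a ring of six atoms, and the shape is exo.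

How high is that saddle point? In which kind of energy do you quote it, and from which zero do you count?

Unless something else is named, an energy here is an electronic energy at ωB97M-V/def2-TZVP on geometries from B3LYP-D3(BJ)/def2-SVP in the gas phase and a barrier is counted from the separated molecules. The calculation gives an 18.6 kcal/mol barrier in electronic energy above the separated molecules at ωB97M-V/def2-TZVP//B3LYP-D3(BJ)/def2-SVP in the gas phase.

What happens when you bring in zero-point energy? You then read a 20.5 kcal/mol barrier in electronic energy with zero-point energy above the separated molecules at ωB97M-V/def2-TZVP//B3LYP-D3(BJ)/def2-SVP in the gas phase. Move on to enthalpy, and you find a 19.7 kcal/mol barrier in enthalpy above the separated molecules at ωB97M-V/def2-TZVP//B3LYP-D3(BJ)/def2-SVP in the gas phase. Next comes free energy, where the saddle point carries a 34.8 kcal/mol barrier in free energy (harmonic, 1 atm) above the separated molecules at ωB97M-V/def2-TZVP//B3LYP-D3(BJ)/def2-SVP in the gas phase. Treat the low modes after Grimme, and you have a 35.3 kcal/mol barrier in free energy (low modes after Grimme, 1 atm) above the separated molecules at ωB97M-V/def2-TZVP//B3LYP-D3(BJ)/def2-SVP in the gas phase.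

What about the standard state? The standard state of a free energy for a dissolved species is the reference concentration at which each species is counted. Switch to that reference, and the harmonic treatment shows a 32.9 kcal/mol barrier in free energy (harmonic, 1 M) above the separated molecules at ωB97M-V/def2-TZVP//B3LYP-D3(BJ)/def2-SVP in the gas phase. The Grimme treatment shows a 33.4 kcal/mol barrier in free energy (low modes after Grimme, 1 M) above the separated molecules at ωB97M-V/def2-TZVP//B3LYP-D3(BJ)/def2-SVP in the gas phase.

So far each count began at the separated molecules. But the two partners also form a complex. Start from that complex, and you find a 21.1 kcal/mol barrier in electronic energy above the complex of the two partners at ωB97M-V/def2-TZVP//B3LYP-D3(BJ)/def2-SVP in the gas phase. From the same zero, the free energy shows a 26.5 kcal/mol barrier in free energy (harmonic, 1 atm) above the complex of the two partners at ωB97M-V/def2-TZVP//B3LYP-D3(BJ)/def2-SVP in the gas phase.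

How far apart do the two zeros lie? Counted from the complex of the two partners the barrier in electronic energy at B3LYP-D3(BJ)/def2-SVP in the gas phase is 5.2 kcal/mol higher than counted from the separated molecules. Keep basis-set superposition in mind: with a double-zeta basis, partners that sit close use each other's basis functions, so the complex and the saddle point both come out a few kcal/mol too low relative to the separated molecules.

Where does the step lead? The path ends with a reaction energy that comes to 4.2 kcal/mol in electronic energy between the minima at the two ends of the path at B3LYP-D3(BJ)/def2-SVP in the gas phase. The step has a reaction energy that comes to -2.3 kcal/mol in electronic energy between the minima at the two ends of the path at ωB97M-V/def2-TZVP//B3LYP-D3(BJ)/def2-SVP in the gas phase.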